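Which bonds have to be made and broken in `CN(C)C(=O)[C:4]1=[CH:8][C@H:1](C)[S:6](=O)(=O)[CH2:3]1>>CN(C)C(=O)[C:4](/[CH:8]=[CH:1]\C)=[CH2:3].O=[S:6]=O`? Two bonds break, C1-S6 and C3-S6, and both of them end at the sulfur S6. C1-C8 rises to a double bond, C4-C3 rises to a double bond, and C8-C4 drops to a single bond. No pair of unbonded atoms becomes bonded here: the three carbon-carbon links are present in the reactant, and their orders are what change.

What does the ring that carries these bonds look like? The reactant `C[C@H:1]1[CH:8]=[C:4](C(=O)N(C)C)[CH2:3][S:6]1(=O)=O` is a five-membered ring of one sulfur and four carbons. Going round it, S6 is bonded to C1, C1 to C8, C8 to C4, C4 to C3, and C3 back to S6. S6 carries two oxygens. C1 carries a methyl group and one hydrogen, C8 one hydrogen, C4 the dimethylamide group, and C3 is a methylene carbon. The ring's one double bond is C8-C4.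

What remains of the ring on the product side? S6 leaves with its two oxygens as sulfur dioxide, `O=S=O`. The four carbons stay linked as an open chain, C3, C4, C8, C1, with a double bond at each end: this is the diene `[CH2:3]=[C:4](/[CH:8]=[CH:1]\C)C(=O)N(C)C`. C3 is now a terminal methylene, and C4 still bears the dimethylamide group. The drawn diene has C4 and the methyl group cis across C1-C8. C1 is a stereocentre in the reactant as drawn, and the diene has no stereocentre.

How high is the saddle point on the way from the ring to these two products?

Each number in a solvent rests on single points at the gas-phase geometries, in electronic energy at B3LYP-D3(BJ)/def2-SVP, and is set against the gas phase; the barrier is counted from the minimum at the reactant end of the path; up to 0.5 kcal/mol counts as about the same. The calculation gives a barrier of 22.1 kcal/mol in the gas phase. S6 is the atom that departs, and C1 and C3 are the two carbons it departs from.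

For acetonitrile, the conductor-like model raises the barrier by 1.5 kcal/mol; SMD raises it by 1.4 kcal/mol. For toluene, the conductor-like model raises the barrier by 0.9 kcal/mol; SMD raises it by 0.6 kcal/mol. In the conductor-like model the barrier comes out 0.6 kcal/mol higher in acetonitrile than in toluene.

The charges are IAO charges. The labelled atoms as drawn are the ring carbons C1, C3, C4 and C8 and the ring sulfur S6, and the bonds that change at them are C1-S6, C3-S6, C1-C8, C4-C3 and C8-C4. At the transition state the labelled atoms bear 0.67 e less charge, signs aside, than at the reactant end of the path. Of every 100 steps computed alike whose labelled atoms bear over 0.10 e less charge, signs aside, at the transition state, acetonitrile in the conductor-like model lowers the barrier in 31, leaves it about the same in 36 and raises it in 33: this step is one of the 33 with the higher barrier; in SMD acetonitrile raises this step's barrier. This step's gas-phase barrier is better taken from ωB97M-V/def2-TZVP, which on the same geometries gives 37.6 kcal/mol.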